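`C[C:2](=O)[N:4](C)[CH:7]=O`

The bonds to be made and broken join three pairs of named atoms, C2-H7, C7-H7 and N4-C2, with N4-C7 as a fourth pair whose order changes, in the step `C[C:2](=O)[N:4](C)[CH:7]=O>>C[N:4]=[C:7]=O.C[CH:2]=O`. Its class: steps of two public data sets, computed anew, in which bonds between the same elements form, break and change their order in the same pattern.

The reactant, `C[C:2](=O)[N:4](C)[CH:7]=O`, is an open-chain imide: one nitrogen, N4, carries a methyl group, an acetyl group and a formyl group, and bears no hydrogen. The acetyl group is joined to N4 through its carbonyl carbon C2, which also bears a methyl group and a doubly bonded oxygen. The formyl group is joined to N4 through C7, which bears a doubly bonded oxygen and the hydrogen H7. H7 is the one hydrogen among the reacting atoms.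

H7 passes from C7 to C2: the C7-H7 bond breaks and the C2-H7 bond forms. The N4-C2 bond breaks as well, and N4-C7 rises to a double bond. The methyl group on N4, the methyl group on C2 and the two carbonyl oxygens stand outside the list of bonds that change. At the saddle point the reacting atoms H7, C2, N4 and C7 form a ring of four atoms.

One molecule gives two neutral molecules. In methyl isocyanate, `C[N:4]=[C:7]=O`, C7 now bears two doubly bonded neighbours, N4 and its oxygen, and N4 keeps its methyl group as its one other substituent. In acetaldehyde, `C[CH:2]=O`, C2 now bears the former H7 where N4 stood.

Gas phase, electronic energies, barriers from the minimum at the reactant end of the path; the geometries come from B3LYP-D3(BJ)/def2-SVP. This step's barrier reads 77.0 kcal/mol at M06-2X/def2-TZVP and 75.2 kcal/mol at ωB97M-V/def2-TZVP, a move by -1.8 kcal/mol. Its class, 86 steps computed alike, has a median of -1.1 kcal/mol for that change, with eight of ten from -2.0 kcal/mol to -0.3 kcal/mol: this step lies inside that span. In eight of ten or more of these steps the class's median, added to the barrier at M06-2X/def2-TZVP, gave the barrier at ωB97M-V/def2-TZVP to within 0.9 kcal/mol: on a next step of the class computed alike allow for that much. For this step the sum is 75.9 kcal/mol and the barrier at ωB97M-V/def2-TZVP 75.2 kcal/mol: 0.7 kcal/mol apart, within the allowance; with nothing added the two barriers lie 1.8 kcal/mol apart; this step is itself among the 86 steps counted.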